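`COc1ccccc1[C+]([CH:6]=[CH2:3])[CH:1]=[CH2:5]>>COc1ccccc1C1=[CH:1][CH2:5][CH2:3][CH+:6]1`

`c1cc([C+]([CH:6]=[CH2:3])[CH:1]=[CH2:5])co1>>c1cc(C2=[CH:1][CH2:5][CH2:3][CH+:6]2)co1`

One class holds both reactions shown: taken from left to right as drawn, either one is a 4 pi electrocyclic ring closure of a pentadienyl cation.

One thing differs between the two structures: the 2-methoxyphenyl member carries a 2-methoxyphenyl group where the 3-furyl member carries a 3-furyl group. On the left-hand side of each reaction stands an open-chain cation: an unlabelled carbon carries the formal positive charge, the group and two vinyl arms, one with the double bond C1-C5, the other with the double bond C3-C6. The right-hand side is a five-membered carbon ring with one double bond and a formal positive charge. Its ring atoms are the unlabelled carbon, C1, C5, C3 and C6. C3-C5 forms, and this new bond closes the ring. C1-C5 drops to a single bond, and C3-C6 drops to a single bond. The bond from the unlabelled carbon to C1 is drawn double on the right, and the formal positive charge now stands on C6. In both members, on both sides, the changed group sits on the unlabelled carbon, an atom with a bond that changes, next to C1 and C6. C3 and C5 are each two bonds away from that carbon. The methoxy group stands on the ring carbon next to the point of attachment; the ring oxygen of the 3-furyl group is two bonds from its point of attachment.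

One definition serves both members: right-hand side less left-hand side, taken between the reactant and the product, each at its lowest located minimum; structures are not part of the comparison: reactants and products are those optimised at B3LYP-D3(BJ)/def2-SVP for both levels; which member has the lower, that is the more negative, reaction energy is said only for differences above 1.0 kcal/mol; neither the kind of energy nor the medium changes: each number is an electronic reaction energy in the gas phase.

At B3LYP-D3(BJ)/def2-SVP the reaction energy of the 2-methoxyphenyl member is -8.6 kcal/mol and that of the 3-furyl member -7.4 kcal/mol: a difference of 1.2 kcal/mol, and the 2-methoxyphenyl member lies lower.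

The reaction energies at ωB97M-V/def2-TZVP are -13.4 kcal/mol (the 2-methoxyphenyl member) and -10.6 kcal/mol (the 3-furyl member); the 2-methoxyphenyl member's reaction energy is the lower of the two, by 2.8 kcal/mol.

The difference, the 3-furyl member's reaction energy less the 2-methoxyphenyl member's, is itself a reaction energy: that of a formal exchange, the 3-furyl member's reaction run forwards and the 2-methoxyphenyl member's run backwards.

The 2-methoxyphenyl member's reaction energy shifts by -4.8 kcal/mol between B3LYP-D3(BJ)/def2-SVP and ωB97M-V/def2-TZVP; the 3-furyl member's shifts by -3.2 kcal/mol; the difference between the two changes by 1.6 kcal/mol, from +1.2 kcal/mol to +2.8 kcal/mol.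

For 48 counted pairs from 35 reactions of the class, the median shift of a reaction energy is 3.3 kcal/mol in size, the median change of a difference 1.6 kcal/mol; eight in ten differences change by 3.0 kcal/mol or less; a lower member is named at B3LYP-D3(BJ)/def2-SVP in 46 pairs; at ωB97M-V/def2-TZVP that member stays lower in 43, gives way in none, and the call is too close in 3; this pair is one of the pairs counted for the class.

Given a further pair from this class, carry the difference at B3LYP-D3(BJ)/def2-SVP over unchanged; eight times out of ten the difference at ωB97M-V/def2-TZVP lies within 3.0 kcal/mol of that; the lower member stays the lower in 43 of 46 pairs that can be ranked; single reaction energies are shifted at least twice as much, 3.3 kcal/mol against 1.6 kcal/mol in the median; the accuracy of either level is not what these counts test.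

Carried over unchanged, this pair's difference would be off by 1.6 kcal/mol, within the 3.0 kcal/mol allowed; at B3LYP-D3(BJ)/def2-SVP as at ωB97M-V/def2-TZVP, the lower reaction energy belongs to the 2-methoxyphenyl member.

How often such an estimate holds was counted on some computed cases of the class; for further cases it may hold less often.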